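Bonds to make and break in `C/[N:4]=[C:6](CC#N)/[CH:1]=[CH:9]\[O:5][SiH:2](C)C>>C[N:4](/[C:6](CC#N)=[CH:1]\[CH:9]=[O:5])[SiH:2](C)C`: N4-Si2 forms and O5-Si2 breaks. As drawn, from left to right, this step is a 1,5-shift of a silyl group from oxygen to nitrogen. Now what sits where in the reactant. N4 is an imine nitrogen: it carries a methyl group and is double-bonded to C6. C6 carries a cyanomethyl group, a methylene with the cyano group on it, and is joined by a single bond to C1. C1 is double-bonded to C9, and C9 bears O5. C1 and C9 each carry one hydrogen. Si2 sits on O5 and carries one hydrogen and two methyl groups. The five atoms N4, C6, C1, C9 and O5 form an open chain, and the silicon has to pass from one end of it to the other. Along that chain, N4-C6 drops to a single bond, C6-C1 rises to a double bond, C1-C9 drops to a single bond and C9-O5 rises to a double bond. New in the product: N4 is a tertiary nitrogen bearing Si2, and C9 with O5 is an aldehyde. On geometries from B3LYP-D3(BJ)/def2-SVP throughout: electronic energies in the gas phase, with barriers from the reactant at its lowest located minimum. At B3LYP-D3(BJ)/def2-SVP this step's barrier is 5.9 kcal/mol, at B3LYP-D3(BJ)/def2-TZVP 8.2 kcal/mol: a move by +2.3 kcal/mol. Of its class 64 steps are computed alike: for them that move has a median of +1.1 kcal/mol, and eight of ten lie between +0.7 kcal/mol and +3.0 kcal/mol: this step lies inside that span. Here the allowance outweighs the class's median move, +1.1 kcal/mol; the barrier at B3LYP-D3(BJ)/def2-TZVP of a next step computed alike is estimated by its barrier at B3LYP-D3(BJ)/def2-SVP with the class's median added, give or take 1.9 kcal/mol: the sum lay that near in eight of ten or more of the steps counted. If nothing is added, this step's barrier at B3LYP-D3(BJ)/def2-SVP is 2.3 kcal/mol off the one at B3LYP-D3(BJ)/def2-TZVP; adding the median gives 7.0 kcal/mol and leaves 1.2 kcal/mol: within the allowance. The 64 steps counted include this step.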